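The reaction as drawn is `COc1cc(O)ccc1C(=O)/[CH:9]=[CH:3]/c1ccc(O)c2ccccc12.C1[CH:7]=[CH:6][CH:4]=[CH:2]1>>COc1cc(O)ccc1C(=O)[C@H:9]1[C@H:3](c2ccc(O)c3ccccc23)[C@H:7]2C[C@@H:2]1[CH:4]=[CH:6]2`.

C9 carries the ketone carbonyl, and the carbonyl carbon is joined to a benzene ring bearing a methoxy group and a hydroxy group. C3, the other alkene carbon, carries a naphthalene ring with a hydroxy group of its own. Each of these two alkene carbons also bears one hydrogen. The ends of the alkene are thus different from each other. The cyclopentadiene is a five-membered ring. C7 and C2 are the outer carbons of its double bonds, and a methylene carbon joins them.

As drawn, the step is a Diels-Alder reaction.

Which bonds have to change? C3-C7 and C9-C2 form. C9-C3, C7-C6 and C4-C2 each drop to a single bond, and C6-C4 rises to a double bond. In the product a new six-membered ring has closed, and the methylene carbon bridges C7 and C2. A neural network potential named OrbMol v2 supplied energies and structures. The potential approximates ωB97M-V/def2-TZVPD. Energies and geometries both carry a correction from a small network trained on related steps at the potential's target DFT level.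

Do the new bonds look alike at the transition state, given the different ends of the alkene? Take the distances between the carbons that join. C3-C7 at the saddle point, 2.16 Å, is shorter than C9-C2, 2.25 Å. The finished bonds stand beside these with C3-C7 measuring 1.57 Å at the end of the path and C9-C2 measuring 1.58 Å at the product end.

How far has each bond changed in that same picture? In what comes next, charges and Wiberg bond orders are from GFN2-xTB. The new contacts show C3-C7 with a bond order of 0.34 in the transition state and C9-C2 with a bond order of 0.29. The alkene bond of the substrate has C9-C3 with a bond order of 1.40. Within the ring of the cyclopentadiene, the calculation gives C7-C6 with a bond order of 1.44, C6-C4 with a bond order of 1.41 and C4-C2 with a bond order of 1.46.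

Which partner gives electrons? Of the two, the cyclopentadiene has given up electron density at the transition state, and the substrate has taken up electron density at the transition state.

What is the barrier, then, and where does the step finish? For the energies, the measure is gas-phase electronic energy, from the complex of the two partners. The climb to the saddle point comes out as a barrier of 19.7 kcal/mol. The step closes with a reaction energy of -18.9 kcal/mol from the first minimum to the last. The start is one located arrangement of the partners, in one conformer, which need not be the lowest. The carbonyl group on the alkene lies away from the diene (exo), and the other approach is not told here.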